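`C/N=[C:3](/N)[C:7](=[O:4])[C:8]#N`

C3-C8 to be made, C3-C7 and C7-C8 to be broken: what does this mean for the atoms of `C/N=[C:3](/N)[C:7](=[O:4])[C:8]#N>>[O+:4]#[C-:7].C/N=[C:3](/N)[C:8]#N`, and what correction and margin belong to the barrier of the step?

Sorted by what happens to the bonds, this step stands with steps that start from one molecule, from two public data sets, recomputed at one level, in which likewise a carbon-carbon bond forms, two carbon-carbon bonds break and a carbon-oxygen double bond becomes a triple bond. Of a structure only the changing bonds, and which of them have an atom in common, decide on membership; 10 non-hydrogen atoms is the largest member's size.

The reactant is a single open-chain molecule built on a chain of three carbons, C3, C7 and C8. C3 carries a double bond to a nitrogen that bears a methyl group, and a single bond to an amino nitrogen. C7 is a carbonyl carbon: it holds O4 by a double bond and stands between C3 and C8. C8 is the carbon of a cyano group, joined to its nitrogen by a triple bond. The two bonds from C7 to its carbon neighbours, C3-C7 and C7-C8, break, and C3-C8 forms in the same step. At the saddle point three of the four labelled atoms form a ring, and the fourth lies outside it. C7-O4 rises to a triple bond in carbon monoxide, drawn with a formal negative charge on C7 and a formal positive charge on O4. In the other product C3 bears the cyano group directly, through the new C3-C8 bond.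

In this class one molecule passes through the saddle point; level, geometries and harmonic frequencies: B3LYP-D3(BJ)/def2-SVP, gas phase; both barriers count from the minimum at the reactant end of the path. A barrier with zero-point energy is the electronic barrier plus the change in the energy that vibrations retain at absolute zero. With zero-point energy the barrier of this step reads 66.5 kcal/mol, in electronic energy 69.4 kcal/mol: they differ by the correction, -2.9 kcal/mol. Among 36 steps of this class the correction runs from -4.1 kcal/mol to -2.7 kcal/mol in four cases of five, with -3.2 kcal/mol as its median; the step told here lies inside that range. The rule to carry over: electronic barrier less 3.2 kcal/mol gives the barrier with zero-point energy, within 0.9 kcal/mol for at least four in five counted steps. Here: 69.4 kcal/mol less 3.2 kcal/mol leaves 66.2 kcal/mol, against 66.5 kcal/mol computed: 0.3 kcal/mol apart, inside the margin.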